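The bonds to make and break come off the drawing: `Cl/[CH:5]=[CH:9]/[CH:8]=[CH2:7].N#Cc1cccc([CH:3]=[O:6])c1>>N#Cc1cccc([C@@H:3]2[C@@H:5](Cl)[CH:9]=[CH:8][CH2:7][O:6]2)c1`. C5-C3 forms and C7-O6 forms. C3-O6 drops to a single bond. C5-C9 drops to a single bond, C8-C7 drops to a single bond, and C9-C8 rises to a double bond. In the product, C5 still carries its chlorine and C3 still carries the benzene ring with the cyano group. C3, C5, C9, C8, C7 and O6 make up a six-membered ring in the product.

As drawn, from left to right, this step is a hetero-Diels-Alder reaction of a diene with a heterodienophile.

Now I need a place to stand. In the calculation, the saddle point and the minima on both sides were optimised at B3LYP-D3(BJ)/def2-SVP. At that saddle point the reacting atoms form a ring of six atoms, and the shape is exo. Every other level I use is a single point on those structures. Three things stay open at each level. How high is the barrier? What is the reaction energy? How far does the barrier shift from the level of the geometry?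

I fix my convention: the level is B3LYP-D3(BJ)/def2-SVP in the gas phase, the energies are given in electronic energy and a barrier is counted from the separated molecules, unless something else is named. I begin at the level of the geometry, where the step has a 20.0 kcal/mol barrier in electronic energy above the separated molecules at B3LYP-D3(BJ)/def2-SVP in the gas phase. For the step as a whole, I write down a -24.0 kcal/mol reaction energy in electronic energy between the separate, relaxed molecules of the two sides at B3LYP-D3(BJ)/def2-SVP in the gas phase.

Next I change the basis set. That single point brings a 24.2 kcal/mol barrier in electronic energy above the separated molecules at B3LYP-D3(BJ)/def2-TZVP//B3LYP-D3(BJ)/def2-SVP in the gas phase. For the two sides of the reaction I now write a -17.3 kcal/mol reaction energy in electronic energy between the separate, relaxed molecules of the two sides at B3LYP-D3(BJ)/def2-TZVP//B3LYP-D3(BJ)/def2-SVP in the gas phase. How far is that barrier from where I began? Going from B3LYP-D3(BJ)/def2-SVP to B3LYP-D3(BJ)/def2-TZVP//B3LYP-D3(BJ)/def2-SVP, in electronic energy in the gas phase, raises the barrier, counted from the separated molecules, by 4.2 kcal/mol.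

Now I change the functional and stay on that basis set. This single point brings a 21.5 kcal/mol barrier in electronic energy above the separated molecules at PBE0-D3(BJ)/def2-TZVP//B3LYP-D3(BJ)/def2-SVP in the gas phase. The step as a whole comes out with a -26.9 kcal/mol reaction energy in electronic energy between the separate, relaxed molecules of the two sides at PBE0-D3(BJ)/def2-TZVP//B3LYP-D3(BJ)/def2-SVP in the gas phase. And the distance from my starting level? Going from B3LYP-D3(BJ)/def2-SVP to PBE0-D3(BJ)/def2-TZVP//B3LYP-D3(BJ)/def2-SVP, in electronic energy in the gas phase, raises the barrier, counted from the separated molecules, by 1.5 kcal/mol.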